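Which bonds have to be broken and which have to be made to get from the left side to the right side of `CO[C@:1]12[CH:4]=[CH:5][C@H:7]([C:2](=O)[O:9]1)[C:6](C(F)(F)F)=[CH:8]2>>CO[c:1]1[cH:4][cH:5][cH:7][c:6](C(F)(F)F)[cH:8]1.O=[C:2]=[O:9]`?

The step drawn here, read from left to right, is a retro-Diels-Alder loss of carbon dioxide from the bicyclic adduct of a 2-pyrone and an alkyne. Two bonds break, C7-C2 and C1-O9, and no bond forms between atoms that were apart in the reactant.

Start with the left side, the single reactant. C1 and C7 are its two bridgeheads, and three bridges of two atoms each run between them: C4 and C5, joined by a double bond; C8 and C6, also joined by a double bond; and O9 and C2, the ester bridge. C1 carries a methoxy group besides its bonds to O9, C4 and C8. C7 carries one hydrogen besides its bonds to C2, C5 and C6. C2 has a carbonyl oxygen, C6 carries the trifluoromethyl group, and C4, C5 and C8 carry one hydrogen each.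

The right side holds two molecules. The first is `O=[C:2]=[O:9]`, the ester bridge cut away at both ends, with C2 standing between O9 and the carbonyl oxygen. O9-C2 rises to a double bond. The second is `CO[c:1]1[cH:4][cH:5][cH:7][c:6](C(F)(F)F)[cH:8]1`, a benzene ring made of C1, C4, C5, C7, C6 and C8, with the methoxy group on C1, the trifluoromethyl group on C6, and C8 between those two carbons. C7-C5, C7-C6, C4-C1 and C1-C8, drawn single in the reactant, gain double-bond character as bonds of that ring. C5-C4 and C6-C8, drawn double in the reactant, become bonds of the same ring.

Each reaction energy is taken between the separate, relaxed molecules of the two sides; the geometries come from B3LYP-D3(BJ)/def2-SVP and stay the same at both levels; the energies are electronic, in the gas phase. From M06-2X/def2-TZVP to ωB97M-V/def2-TZVP this step's reaction energy goes from -46.1 kcal/mol to -42.8 kcal/mol: a shift of +3.3 kcal/mol. Over 367 counted steps of this class, the shift has its median at +2.7 kcal/mol; +2.4 kcal/mol to +3.2 kcal/mol holds eight of ten; this step is among those counted and lies over that span. With a further step of this class in hand, the reaction energy at ωB97M-V/def2-TZVP is estimated as the one at M06-2X/def2-TZVP plus 2.7 kcal/mol; the margin is 0.5 kcal/mol (how far the span above reaches from its median); the margin tells how well the one level can stand in for the other in this class, not how accurate either is. This step by the rule: -46.1 kcal/mol plus 2.7 kcal/mol comes to -43.4 kcal/mol; the value computed at ωB97M-V/def2-TZVP is -42.8 kcal/mol, a gap of 0.6 kcal/mol, outside the margin.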